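Take the reaction as drawn, `O=C1CC[N+:3](=[CH2:4])[N-:1]1.C[C:6]#[C:2]c1ccccc1F>>C[C:6]1=[C:2](c2ccccc2F)[CH2:4][N:3]2CCC(=O)[N:1]21`, and ask what sits on or next to the atoms that react. As drawn, from left to right, this step is a 1,3-dipolar cycloaddition of an azomethine imine to an alkyne. What does the molecule on the left carry? It is a five-membered ring made of two adjacent nitrogens, two methylene groups and a carbonyl carbon. N3 bears the formal positive charge and a double bond to C4, a methylene carbon outside the ring with two hydrogens on it. N1 bears the formal negative charge, and its two neighbours are N3 and the carbonyl carbon. And the other molecule? It is an alkyne with C2 and C6 as its triply bonded carbons. C6 carries a methyl group, while C2 carries a phenyl ring with fluorine ortho to the alkyne. Which bonds must change? Look at how the ends pair up: C4-C2 forms and N1-C6 forms, which makes two new bonds. C4-N3 drops to a single bond, and C2-C6, a triple bond on the left, is a double bond on the right. What is new in the product? You now have a second five-membered ring, built from N1, N3, C4, C2 and C6 and fused to the old ring along the nitrogen-nitrogen bond. Its double bond joins C2, bearing the fluorophenyl ring, to C6, bearing the methyl group and N1, and C4 is a methylene group between N3 and C2. Both formal charges are gone. Counted from the separated molecules: electronic energies, gas phase, geometries from B3LYP-D3(BJ)/def2-SVP throughout. The barrier of this step: 3.6 kcal/mol at B3LYP-D3(BJ)/def2-SVP; 8.9 kcal/mol at B3LYP-D3(BJ)/def2-TZVP; the move, +5.3 kcal/mol. Computed alike, 392 steps of its class show a median move of +4.2 kcal/mol; eight of ten moves range from +3.2 kcal/mol to +5.2 kcal/mol: this step lies over the upper end of that span. Take what B3LYP-D3(BJ)/def2-SVP gives for the barrier of a next step computed alike, add the class's median, and the result estimates the B3LYP-D3(BJ)/def2-TZVP barrier within an allowance of 1.0 kcal/mol: the sum lay that near in eight of ten or more of the steps counted. This step's own barriers, 3.6 kcal/mol at B3LYP-D3(BJ)/def2-SVP and 8.9 kcal/mol at B3LYP-D3(BJ)/def2-TZVP, differ by 5.3 kcal/mol; after the median is added the sum, 7.8 kcal/mol, stands 1.1 kcal/mol away, outside the allowance. This step belongs to the 392 steps counted.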